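Groups on the reacting carbons, read off `CO[C:9](C(=[OH+])[C:7](C(C)(C)C)=[CH2:4])=[CH2:2]>>CO[C+:9]1C(O)=[C:7](C(C)(C)C)[CH2:4][CH2:2]1`: C9 carries a methoxy group, C7 carries a tert-butyl group, and both of these carbons are attached to one central carbon, that of a protonated carbonyl group. The step drawn here, read from left to right, is a Nazarov cyclisation.

Note to self, go through the reactant atom by atom. It is a cation, and the formal positive charge is drawn on the carbonyl oxygen, which bears one hydrogen. The central carbon has a carbon-carbon double bond on either side of it. The methylene C2 is double-bonded to C9, and the methylene C4 is double-bonded to C7. C9 has three neighbours: C2, the methoxy oxygen and the central carbon. C7 also has three: C4, the quaternary carbon of the tert-butyl group and the central carbon. Neither C9 nor C7 bears a hydrogen. C2 and C4 carry nothing but their two hydrogens each, and in the reactant they are linked through a chain of three carbons: C9, the central carbon and C7.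

Now the bond changes. C2-C4 forms, and it is the one new sigma bond of the step. C2-C9 drops to a single bond. C7-C4 drops to a single bond as well. Nothing breaks outright.

The product has a new five-membered carbocycle. C2 and C4 are now adjacent ring methylenes, C9 holds the formal positive charge next to its methoxy group, and the old carbonyl carbon bears a hydroxyl group and a double bond to C7, which keeps its tert-butyl group.

Barriers from the reactant at its lowest located minimum, in electronic energy, in the gas phase, on geometries optimised at B3LYP-D3(BJ)/def2-SVP. This step's barrier is 11.8 kcal/mol at B3LYP-D3(BJ)/def2-SVP and 12.7 kcal/mol at ωB97M-V/def2-TZVP: it moves by +0.9 kcal/mol. For that change the class's median is -1.2 kcal/mol over 130 steps computed alike; eight of ten lie between -3.5 kcal/mol and +0.6 kcal/mol; this step lies over the upper end of that span. A next step of this class computed alike: its barrier at B3LYP-D3(BJ)/def2-SVP plus the class's median, give or take 2.3 kcal/mol, is what to expect at ωB97M-V/def2-TZVP: it held in eight of ten or more of these steps. This step's own sum, 10.6 kcal/mol, misses its barrier at ωB97M-V/def2-TZVP by 2.1 kcal/mol: within the allowance; that allowance is the span's longer side: a step can lie beyond the nearer end of the span and within the allowance; taken as it is, the barrier at B3LYP-D3(BJ)/def2-SVP misses that at ωB97M-V/def2-TZVP by 0.9 kcal/mol; this step is itself among the 130 steps counted.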